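Take nothing on trust and begin with the ring as drawn, `N#C[C:3]1=[C:6](C2CC2)[O:4][C:2](=[O:9])[C:10]1=[O:8]`: it has five atoms. The cyano group sits on C3 and the cyclopropyl group on C6. C2 and C10 each carry a carbonyl oxygen, O9 and O8, and the two carbons are bonded to one another. O4 joins C2 to C6, and C3 and C6 share the ring's double bond. The step as drawn is `N#C[C:3]1=[C:6](C2CC2)[O:4][C:2](=[O:9])[C:10]1=[O:8]>>N#C[C:3]([C:6](C1CC1)=[O:4])=[C:10]=[O:8].[C-:2]#[O+:9]`.

As drawn, from left to right, this step is a loss of carbon monoxide from a furan-2,3-dione to an alpha-oxoketene.

Two bonds break: O4-C2 and C2-C10. C2 leaves with O9 as `[C-]#[O+]`, and C2-O9 rises to a triple bond. The other fragment is `N#C[C:3](=[C:10]=[O:8])[C:6](=[O:4])C1CC1`. In that chain C10-C3 rises to a double bond, C3-C6 drops to a single bond and O4-C6 rises to a double bond.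

From these structures one would expect C2-C10 to give way first. The forecaster reasoned that a bond between two carbonyl carbons would be weak. It reasoned that stretching this bond would let electrons settle onto the C10-O8 fragment. The forecaster argued that donation from the lone pairs of O4 would strengthen O4-C2 as C2-C10 lengthened. O4-C2 should then give way once the ketene had largely formed. The path should therefore run in two stages through a single transition state. The forecaster judged that this transition state would be central. The forecaster reasoned that breaking two bonds to the leaving carbonyl would be what the barrier had to pay for, and it made its estimate of the height on that reasoning.

Now to the calculation. What follows is electronic energy at B3LYP-D3(BJ)/def2-SVP in the gas phase, with each barrier counted from the minimum at the reactant end of the path, wherever nothing else is named. Bond orders are Wiberg bond orders in the IAO basis and charges are IAO charges.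

What do O4-C2 and C2-C10 look like at the saddle point? 57% of the way along the stretch of the path in which the bonds change, the electronic energy at B3LYP-D3(BJ)/def2-SVP in the gas phase lies 28.3 kcal/mol above the minimum at the reactant end of the path; O4-C2 measures 2.18 Å (bond order 0.17), C2-C10 measures 2.20 Å (0.27). Where on the stretch does that saddle lie? 57% of the stretch of the path in which the bonds change lies before the transition state. And judged by the bonds themselves? The blind forecast that the transition state would be central does not hold: judged by how far the bond changes have come at the transition state, 76% on average (under 40% early, over 60% late), the transition state is late; the per cent of the stretch says where it lies on the way, which is another measure.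

Which of O4-C2 and C2-C10 moves ahead? The blind forecast that C2-C10 would change before O4-C2 along the path does not hold: along the path C2-C10 lags behind O4-C2. Can that be pinned to places on the path? O4-C2 is half changed at 25% of the stretch of the path in which the bonds change, and C2-C10 is half changed at 43% of that stretch. And how many stages does the path have? The blind forecast that the path would run in two stages does not hold: the path has a single stage.

What does the climb to that saddle cost? The climb comes out as a 26.3 kcal/mol barrier in electronic energy above the minimum at the reactant end of the path at ωB97M-V/def2-TZVP//B3LYP-D3(BJ)/def2-SVP in the gas phase. Beside it stands a 28.3 kcal/mol barrier in electronic energy above the minimum at the reactant end of the path at B3LYP-D3(BJ)/def2-SVP in the gas phase. The blind forecast of 30.0 kcal/mol for the barrier in electronic energy above the minimum at the reactant end of the path at B3LYP-D3(BJ)/def2-SVP in the gas phase proved 1.7 kcal/mol too high, which counts as a hit.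

Beyond the saddle, what is left of O4-C2 and C2-C10? 99% of the way along the stretch of the path in which the bonds change, the electronic energy at B3LYP-D3(BJ)/def2-SVP in the gas phase lies 25.6 kcal/mol above the minimum at the reactant end of the path; O4-C2 measures 2.51 Å (bond order 0.06), C2-C10 measures 2.73 Å (0.05).

The point at 99% of that stretch is not the path's end: its energy stands 5.3 kcal/mol above the minimum at the product end of the path. The calculation gives a reaction energy of 20.3 kcal/mol in electronic energy between the minima at the two ends of the path at B3LYP-D3(BJ)/def2-SVP in the gas phase. With the geometries unchanged, a better level, ωB97M-V/def2-TZVP, gives this step a reaction energy of +13.0 kcal/mol.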